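`c1(C(OCC)=O)[c:3]([C@@H]([C@@H](O)[C@H](C)O)[OH:2])[n:5](-[c:6]2[cH:8]cc(Cl)c[c:1]2Cl)[n:7]n1`
`[c:10]1([c:11]([n:14][nH]c1)-[c:16]1[c:13](Cl)cc(c[cH:9]1)Cl)[CH:15]1C(=C(C)NC(C)=C1C(=O)OC)C(OC)=O`

The bond that turns is N5-C6 in compound P, `c1(C(OCC)=O)[c:3]([C@@H]([C@@H](O)[C@H](C)O)[OH:2])[n:5](-[c:6]2[cH:8]cc(Cl)c[c:1]2Cl)[n:7]n1`, and C11-C16 in compound Q, `[c:10]1([c:11]([n:14][nH]c1)-[c:16]1[c:13](Cl)cc(c[cH:9]1)Cl)[CH:15]1C(=C(C)NC(C)=C1C(=O)OC)C(OC)=O`. On the board, both axes join a five-membered ring holding nitrogens to a benzene ring holding chlorines. Each shows a turn about the bond between two aromatic rings, by way of the flat form. What differs at the axis itself is its first atom: in compound P we start on a ring nitrogen, N5, and in compound Q on a ring carbon, C11. The origin of geometries and energies is OrbMol v2, which is a neural network potential. We take compound P first and trace the atoms around N5 and C6. Next to the axis of compound P, C3 bears a branched alkyl carbon, N7 is bare, C1 bears a chlorine and C8 bears a hydrogen. That branched carbon carries the hydroxyl oxygen O2 and a chain with further hydroxyl groups. At the top of the barrier C3 of compound P faces C8 and N7 faces C1. The twist about N5-C6 of compound P moves from about 75° through 2° at the top of the barrier to about 85°. On the edge where C3 of compound P faces C8, the closest contact at the top of the barrier is O2···H8 at 1.95 Å. Here H8 is the hydrogen on C8. Gas-phase electronic energy is meant, counted from the starting minimum. From that zero we climb a 16.7 kcal/mol barrier for compound P. A single starting conformer stands behind each barrier. The end minus the start of compound P is 0.9 kcal/mol, too little to call one the lower. Now we turn to the other drawing and trace the atoms around C11 and C16. Of the four atoms beside the axis of compound Q, N14 is bare, C10 bears a branched alkyl carbon, C9 bears a hydrogen and C13 bears a chlorine. That branched carbon is C15, a member of a six-membered ring with a nitrogen, and this ring carries methyl groups and methyl esters. At the top of the barrier C10 of compound Q faces C9 and N14 faces C13. The angle between the two ring planes of compound Q goes from about 60° in the starting form to 0° at the top of the barrier and to about 60° in the final form. A turn about C15-C10 of compound Q comes with the motion. At the top of the barrier, where C10 of compound Q meets C9, H15···H9 is down to 1.68 Å. Here H15 sits on C15 and H9 sits on C9. On the same scale we note a climb of 8.2 kcal/mol to the saddle point for compound Q. The end minus the start of compound Q comes to 0.1 kcal/mol, and the two count as level. The potential was built to copy ωB97M-V in def2-TZVPD. We keep the origin of these energies in a corner of the board. Each molecule has one located transition state here, and more may exist. Beyond the axis, compound P carries an ethyl ester on its five-membered ring, while compound Q carries a hydrogen on a ring nitrogen there. The molecules differ in more than the groups next to the axis. With those notes on the board, we set the two drawings side by side. Compound Q passes over a barrier 8.5 kcal/mol lower than that of compound P.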